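Start with what is drawn. The diene `Cl/[CH:4]=[CH:2]\[CH:9]=[CH2:6]` carries a chlorine on its end carbon C4, and its other end, C6, is a bare methylene. The second molecule, `O=C(C(F)(F)F)[CH:5]=[CH2:7]`, has the trifluoromethyl ketone group on C5, and C7 is a bare methylene end as well.

There are two ways to pair these ends. In the ortho pairing C6-C7 and C4-C5 form, and the chlorine and the ketone group land on neighbouring ring carbons, as in `O=C([C@H:5]1[CH2:7][CH2:6][CH:9]=[CH:2][C@H:4]1Cl)C(F)(F)F`. In the meta pairing C6-C5 and C4-C7 form, and C7 stands between the two carbons with the groups, as in `O=C([C@H:5]1[CH2:6][CH:9]=[CH:2][C@H:4](Cl)[CH2:7]1)C(F)(F)F`. Either way C9-C2 rises to a double bond, while C6-C9, C2-C4 and C5-C7 each drop to a single bond. Each pairing can go by two paths, one endo and one exo. In all four the diene is s-cis, and the reacting atoms form a ring of six atoms at the transition state.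

From these structures the forecaster reasoned that the chlorine would act as a lone-pair donor at C4 and enrich C6, and that the ketone group would deplete C7 most. It expected that the best match would join C6 to C7 and C4 to C5, and that both ortho paths would sit below both meta paths. The forecaster pictured the chlorine pointing inward in the s-cis diene, into the space the incoming molecule would need. The forecaster mistakenly argued that in the endo ortho path the ketone group on C5 would press against that chlorine, while in the exo ortho path only a hydrogen would face it; an inward chlorine in fact faces the ketone group in the exo approach and the hydrogen in the endo one. From its mistaken premise, the forecaster expected that exo ortho would have the lowest barrier and endo ortho the second lowest. In the meta paths C4 would meet the unsubstituted C7, and the forecaster thought that the chlorine would see only hydrogens there. It reasoned that an attraction between the carbonyl and the diene core would put endo meta below exo meta. The forecaster judged that exo meta would have the highest barrier of the four.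

The level is ωB97M-V/def2-TZVP//B3LYP-D3(BJ)/def2-SVP in the gas phase and the energies are given in electronic energy, unless something else is named; a barrier is counted from the separated molecules. On the order of the barriers, the blind forecast that the barriers would rise in the order the exo ortho path, the endo ortho path, the endo meta path and the exo meta path does not hold: in rising order of the barrier in electronic energy above the separated molecules at ωB97M-V/def2-TZVP//B3LYP-D3(BJ)/def2-SVP in the gas phase: the endo ortho path, 17.7 kcal/mol, and the endo meta path, 18.5 kcal/mol, about the same; the exo ortho path, 21.8 kcal/mol, and the exo meta path, 22.7 kcal/mol, about the same.

For the two endo paths, the barrier in electronic energy above the separated molecules at ωB97M-V/def2-TZVP//B3LYP-D3(BJ)/def2-SVP in the gas phase of the endo ortho path and that of the endo meta path lie 0.8 kcal/mol apart, which counts as about the same. The endo ortho path and the endo meta path lie too close to name a winner. For the two ortho paths, the barrier in electronic energy above the separated molecules at ωB97M-V/def2-TZVP//B3LYP-D3(BJ)/def2-SVP in the gas phase of the exo ortho path lies 4.1 kcal/mol above that of the endo ortho path. Over all four, the paths span a range of 5.0 kcal/mol between the lowest and the highest value of the barrier in electronic energy above the separated molecules at ωB97M-V/def2-TZVP//B3LYP-D3(BJ)/def2-SVP in the gas phase in the series.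

By bond order is meant the Wiberg bond order in the IAO basis, by charge the IAO charge, at B3LYP-D3(BJ)/def2-SVP. The next question is how far each new bond has come at the transition state. Beginning with the ortho pairing, C4-C5 at the transition state of the endo ortho path, 2.91 Å, is longer than C6-C7, 1.93 Å, and at the transition state of the endo ortho path, C6-C7 is further along than C4-C5. Moving to the exo ortho path, C4-C5 at the transition state of the exo ortho path, 2.73 Å, is longer than C6-C7, 1.98 Å, and at the transition state of the exo ortho path, C4-C5 is less advanced than C6-C7. The meta pairing comes next. C4-C7 at the transition state of the endo meta path, 2.04 Å, is shorter than C6-C5, 2.61 Å, and at the transition state of the endo meta path, C4-C7 is further along than C6-C5. For the exo meta path, C6-C5 at the transition state of the exo meta path, 2.49 Å, is longer than C4-C7, 2.11 Å, and at the transition state of the exo meta path, C4-C7 is further along than C6-C5. The transition state is early in all four paths.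

Now the reaction energies. The exo ortho path comes to a reaction energy of -46.2 kcal/mol in electronic energy between the separate, relaxed molecules of the two sides at ωB97M-V/def2-TZVP//B3LYP-D3(BJ)/def2-SVP in the gas phase on the exo ortho path. The endo meta path has a reaction energy of -47.8 kcal/mol in electronic energy between the separate, relaxed molecules of the two sides at ωB97M-V/def2-TZVP//B3LYP-D3(BJ)/def2-SVP in the gas phase on the endo meta path. The exo meta path shows a reaction energy of -46.2 kcal/mol in electronic energy between the separate, relaxed molecules of the two sides at ωB97M-V/def2-TZVP//B3LYP-D3(BJ)/def2-SVP in the gas phase on the exo meta path. The endo ortho path comes to a reaction energy of -47.1 kcal/mol in electronic energy between the separate, relaxed molecules of the two sides at ωB97M-V/def2-TZVP//B3LYP-D3(BJ)/def2-SVP in the gas phase on the endo ortho path.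

The functional used for the geometries has its own barriers to add. The exo ortho path has a barrier of 12.9 kcal/mol in electronic energy above the separated molecules at B3LYP-D3(BJ)/def2-SVP in the gas phase on the exo ortho path. The endo meta path shows a barrier of 10.5 kcal/mol in electronic energy above the separated molecules at B3LYP-D3(BJ)/def2-SVP in the gas phase on the endo meta path. The exo meta path has a barrier of 14.5 kcal/mol in electronic energy above the separated molecules at B3LYP-D3(BJ)/def2-SVP in the gas phase on the exo meta path. The endo ortho path comes to a barrier of 8.7 kcal/mol in electronic energy above the separated molecules at B3LYP-D3(BJ)/def2-SVP in the gas phase on the endo ortho path.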